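I read the groups on the reacting atoms first, straight from the drawing: `CS(=O)(=O)/[CH:2]=[CH:7]/[CH:5]=[CH2:8].CN(C)C(=O)[C:3]#[CH:6]>>CN(C)C(=O)[C:3]1=[CH:6][CH2:8][CH:5]=[CH:7][C@@H:2]1S(C)(=O)=O`. C2 carries a methylsulfonyl group. C8, at the other end of the four-carbon chain, is a bare methylene. C3 carries the dimethylamide group through its carbonyl carbon. C6 holds one hydrogen. Now the bonds. C2-C3 and C8-C6 form. C5-C7 rises to a double bond. C8-C5 drops to a single bond, and C7-C2 drops to a single bond. C6-C3 goes from triple to double as drawn. The product ring has six atoms: C2, C3, C6, C8, C5 and C7. That settles what the step is.

The step drawn here, read from left to right, is a Diels-Alder reaction with an alkyne as the dienophile.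

Turning an acyl group about its bond to the alkyne carbon can give more than one saddle point, and only one of them is given here, so its barrier is not shown to be the lowest; a check of eight reactions of amide, aldehyde, trifluoromethyl ketone and diester alkynes (b3lyp-d3bj with def2-svp, up to five starts each) found two to four, the two lowest about the same in height on six, close on two.

How high is the climb? Before any number, I take the forecaster's view of these structures. The forecaster judged the pairing to be mismatched. It reasoned that the amide would be a weaker acceptor than an ester or ketone. It reasoned that the sulfonyl group would reduce what the diene could donate to the alkyne. The forecaster expected only a limited gain from charge transfer. It expected a conformational cost before any bonding could begin. The forecaster argued that both effects would push the barrier above that of an unsubstituted pair. It thought polarization from the two acceptors would limit the rise.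

And the energy of the whole step? The forecaster reasoned that turning pi bonds into two new sigma bonds would decide the reaction energy. It expected the alkyne to make the step release more than an alkene would. It assumed that some conjugation of the sulfonyl and amide groups would be lost.

Now I need a convention. The setting, unless another is named: electronic energy, ωB97M-V/def2-TZVP//B3LYP-D3(BJ)/def2-SVP, the gas phase, with a barrier measured from the separated molecules.

I start from the bare electronic energy, where the calculation gives a barrier of 16.5 kcal/mol in electronic energy above the separated molecules at ωB97M-V/def2-TZVP//B3LYP-D3(BJ)/def2-SVP in the gas phase. The blind forecast of 27.0 kcal/mol for the barrier in electronic energy above the separated molecules at ωB97M-V/def2-TZVP//B3LYP-D3(BJ)/def2-SVP in the gas phase turned out 10.5 kcal/mol too high.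

One saddle point can carry several numbers, so I walk through the kinds of energy. With zero-point energy I have a barrier of 18.0 kcal/mol in electronic energy with zero-point energy above the separated molecules at ωB97M-V/def2-TZVP//B3LYP-D3(BJ)/def2-SVP in the gas phase. Next I take a barrier of 17.2 kcal/mol in enthalpy above the separated molecules at ωB97M-V/def2-TZVP//B3LYP-D3(BJ)/def2-SVP in the gas phase. The step to free energy brings a barrier of 32.3 kcal/mol in free energy (harmonic, 1 atm) above the separated molecules at ωB97M-V/def2-TZVP//B3LYP-D3(BJ)/def2-SVP in the gas phase. Treating the low modes differently gives a barrier of 32.8 kcal/mol in free energy (low modes after Grimme, 1 atm) above the separated molecules at ωB97M-V/def2-TZVP//B3LYP-D3(BJ)/def2-SVP in the gas phase.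

One choice remains. The standard state of a dissolved species is the fixed reference concentration at which its free energy is counted. With that change I read a barrier of 30.4 kcal/mol in free energy (harmonic, 1 M) above the separated molecules at ωB97M-V/def2-TZVP//B3LYP-D3(BJ)/def2-SVP in the gas phase. Both changes at once give a barrier of 30.9 kcal/mol in free energy (low modes after Grimme, 1 M) above the separated molecules at ωB97M-V/def2-TZVP//B3LYP-D3(BJ)/def2-SVP in the gas phase.

Now I hold the structures still and change only the method. Keeping the structures of the saddle point and of the minima on both sides as B3LYP-D3(BJ)/def2-SVP gave them, the barrier in electronic energy above the separated molecules in the gas phase is 6.1 kcal/mol at B3LYP-D3(BJ)/def2-SVP, 7.0 kcal/mol at B3LYP-D3(BJ)/6-31G(d), 11.7 kcal/mol at M06-2X/6-31G(d), 11.0 kcal/mol at PBE0-D3(BJ)/def2-TZVP and 16.5 kcal/mol at ωB97M-V/def2-TZVP.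

I take the methods one at a time. With B3LYP-D3(BJ)/def2-SVP as the reference, B3LYP-D3(BJ)/6-31G(d)//B3LYP-D3(BJ)/def2-SVP moves the barrier, counted from the separated molecules, by no more than 0.9 kcal/mol, in electronic energy in the gas phase: the two values count as about the same. Then, with B3LYP-D3(BJ)/def2-SVP as the reference, M06-2X/6-31G(d)//B3LYP-D3(BJ)/def2-SVP gives a barrier, counted from the separated molecules, that is 5.6 kcal/mol higher, in electronic energy in the gas phase. Finally, with B3LYP-D3(BJ)/def2-SVP as the reference, PBE0-D3(BJ)/def2-TZVP//B3LYP-D3(BJ)/def2-SVP gives a barrier, counted from the separated molecules, that is 4.9 kcal/mol higher, in electronic energy in the gas phase.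

Last I surround the molecules with a continuum. First, the barrier, counted from the separated molecules, rises by 2.7 kcal/mol on the way from the gas phase into a conductor-like polarizable continuum model of toluene, at B3LYP-D3(BJ)/def2-SVP, in electronic energy. Second, the barrier, counted from the separated molecules, rises by 2.7 kcal/mol on the way from the gas phase into the SMD (solvation model based on density) continuum model of toluene, at B3LYP-D3(BJ)/def2-SVP, in electronic energy. Third, the barrier, counted from the separated molecules, rises by 5.0 kcal/mol on the way from the gas phase into a conductor-like polarizable continuum model of acetonitrile, at B3LYP-D3(BJ)/def2-SVP, in electronic energy. Fourth, the barrier, counted from the separated molecules, rises by 4.4 kcal/mol on the way from the gas phase into the SMD (solvation model based on density) continuum model of acetonitrile, at B3LYP-D3(BJ)/def2-SVP, in electronic energy.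

Where does the step lead? The path ends at a reaction energy of -59.9 kcal/mol in electronic energy between the minima at the two ends of the path at ωB97M-V/def2-TZVP//B3LYP-D3(BJ)/def2-SVP in the gas phase. I also note a reaction energy of -62.7 kcal/mol in electronic energy between the minima at the two ends of the path at B3LYP-D3(BJ)/def2-SVP in the gas phase. The free partners give a reaction energy of -68.9 kcal/mol in electronic energy between the separate, relaxed molecules of the two sides at ωB97M-V/def2-TZVP//B3LYP-D3(BJ)/def2-SVP in the gas phase. The blind forecast of -46.0 kcal/mol for the reaction energy in electronic energy between the separate, relaxed molecules of the two sides at ωB97M-V/def2-TZVP//B3LYP-D3(BJ)/def2-SVP in the gas phase turned out 22.9 kcal/mol too high.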